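Let us start with what the two drawings give us. In `CCC/[C:9](C)=[S+:2]/[O-:1]` the carbon C9 carries a methyl group and a propyl group and is double-bonded to S2, and S2 carries O1, with a formal plus on sulfur and a formal minus on oxygen. In `c1coc([C:5]#[CH:4])n1` we have a triple bond between C4 and C5: C4 is the terminal carbon and holds a hydrogen, and C5 holds the oxazole ring.

The ends C9 and O1 of that molecule can meet the two alkyne carbons in two ways. On the substituted carbon at carbon path, C9 goes to C5 and O1 goes to C4: `CCC/[C:9](C)=[S+:2]/[O-:1].c1coc([C:5]#[CH:4])n1>>CCC[C@@:9]1(C)[S:2][O:1][CH:4]=[C:5]1c1ncco1`. There C9-C5 and O1-C4 are the two new bonds, and the product is `CCC[C@@:9]1(C)[S:2][O:1][CH:4]=[C:5]1c1ncco1`. On the substituted carbon at oxygen path the pairing is crossed: C9-C4 and O1-C5 are the two new bonds, and the product is `CCC[C@:9]1(C)[CH:4]=[C:5](c2ncco2)[O:1][S:2]1`. On both paths C9-S2 drops to a single bond, C4-C5 drops from a triple to a double bond, and the reacting atoms form a ring of five atoms at the transition state.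

What can we say before any number? The forecaster reasoned that C9 would bring two alkyl groups and C5 the oxazole ring to one new bond. The forecaster argued that pairing C9 with C4 would spread these groups out. The forecaster thought that the largest frontier coefficient of the alkyne would sit on C4 and that the alkyl groups would raise the coefficient on C9. The forecaster judged that matching these two would give the better overlap. The forecaster expected that the substituted carbon at oxygen path would have the lower barrier, and that the spreading of the groups would be the main source of the gap.

For the energies, unless something else is named, an energy here is an electronic energy at ωB97M-V/def2-TZVP on geometries from B3LYP-D3(BJ)/def2-SVP in the gas phase, and a barrier is counted from the separated molecules. On the order of the two barriers, the blind forecast that the substituted carbon at oxygen path would have the lower barrier does not hold: the barrier in electronic energy above the separated molecules at ωB97M-V/def2-TZVP//B3LYP-D3(BJ)/def2-SVP in the gas phase on the substituted carbon at oxygen path, 24.0 kcal/mol, is higher than that on the substituted carbon at carbon path, 19.7 kcal/mol. The blind forecast of 3.0 kcal/mol for the gap by which the substituted carbon at oxygen path would lie below the other, both barriers taken in electronic energy above the separated molecules at ωB97M-V/def2-TZVP//B3LYP-D3(BJ)/def2-SVP in the gas phase, came out 7.3 kcal/mol too large.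

Let us walk to the saddle points and fix our terms: by bond order is meant the Wiberg bond order in the IAO basis, by charge the IAO charge, at B3LYP-D3(BJ)/def2-SVP. One saddle point has C9-C5 at 2.47 Å and O1-C4 at 1.91 Å at the transition state of the substituted carbon at carbon path. The other has C9-C4 at 2.05 Å and O1-C5 at 2.50 Å at the transition state of the substituted carbon at oxygen path. How do the two new bonds of that crossed structure compare? C9-C4 is further along than O1-C5 at the transition state of the substituted carbon at oxygen path. And where do the two structures stand along their paths? The transition state is early in both paths.

Putting the two heights side by side, the barrier in electronic energy above the separated molecules at ωB97M-V/def2-TZVP//B3LYP-D3(BJ)/def2-SVP in the gas phase of the substituted carbon at oxygen path lies 4.3 kcal/mol above that of the substituted carbon at carbon path, and the substituted carbon at carbon path is favoured over the substituted carbon at oxygen path, of the paths computed. What about the level used for the geometries? Here the barrier in electronic energy above the separated molecules at B3LYP-D3(BJ)/def2-SVP in the gas phase on the substituted carbon at oxygen path, 12.9 kcal/mol, is higher than that on the substituted carbon at carbon path, 8.7 kcal/mol. Looking on to the two products, the reaction energy in electronic energy between the separate, relaxed molecules of the two sides at ωB97M-V/def2-TZVP//B3LYP-D3(BJ)/def2-SVP in the gas phase on the substituted carbon at carbon path, -55.1 kcal/mol, is lower than that on the substituted carbon at oxygen path, -50.6 kcal/mol.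

Now we go back to the saddle points and set their charges beside each other. At the carbon that carries the two alkyl groups, the charge on C9 at the transition state of the substituted carbon at carbon path, -0.07 e, is more positive than that at the transition state of the substituted carbon at oxygen path, -0.10 e. Among the alkyne carbons, one saddle point shows a charge of -0.15 e on C5 at the transition state of the substituted carbon at carbon path and a charge of -0.06 e on C4. The other shows a charge of -0.19 e on C4 at the transition state of the substituted carbon at oxygen path and a charge of 0.01 e on C5. At the oxygen end, the charge on O1 at the transition state of the substituted carbon at oxygen path, -0.74 e, is more negative than that at the transition state of the substituted carbon at carbon path, -0.66 e.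

Does the charge on O1 at the transition state go along with the barrier here?

In this pair the lower barrier in electronic energy above the separated molecules at ωB97M-V/def2-TZVP//B3LYP-D3(BJ)/def2-SVP in the gas phase goes with the less negative charge on O1 at the transition state.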